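The forecaster could see the drawn structures and the bonds that change, along with the level and the medium, but it could see no number of the calculation. The step as drawn is `O=Cc1cc[n:2][c:8]([N:5]=[N+:3]=[N-:1])c1>>O=Cc1cc[n:2]2[n:1][n:3][n:5][c:8]2c1`. As drawn, from left to right, this step is an azide-tetrazole ring closure. In the reactant the azide chain runs N5, N3, N1 and hangs on C8, and C8 is the ring neighbour of the pyridine nitrogen N2. The formyl group stands on the ring carbon para to N2. One new bond forms, N2-N1, and it joins the end of the chain to the ring nitrogen. No bond breaks. The product has a five-membered ring fused to the six-membered ring.

The forecaster pictured N2 using its in-plane lone pair to attack N1. It argued that N1 would carry a partial negative charge, so that the closure would be no simple polar attack. It reasoned that the azide chain would have to bend out of its nearly linear shape, and it expected that bending to cost energy. The pyridine ring should also pay a price on becoming part of a bicyclic system. The forecaster thought that the formyl group would withdraw electron density from N2 and weaken its nucleophilic attack. The forming bond at the transition state should stand well inside a van der Waals contact and still be far from its final length. The forecaster judged that the transition state would be central, and it guessed one figure for that distance and one for the barrier.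

The calculation starts from a plain description of the path. The path has a single stage, and the saddle point on it has a single imaginary frequency of 280i cm-1. The bond that closes the ring is the natural place to look next: the optimised transition state has N2-N1 at 1.98 Å at the transition state. The forecast of 2.00 Å for N2-N1 came out 0.02 Å too long, which counts as a hit. The path then arrives at N2-N1 at 1.35 Å at the product end of the path.

For the energies, barriers are counted from the reactant at its lowest located minimum; unless something else is named they are given in electronic energy, in the gas phase, at M06-2X/def2-TZVP//B3LYP-D3(BJ)/def2-SVP. The calculation finds a barrier of 23.6 kcal/mol in electronic energy above the reactant at its lowest located minimum at M06-2X/def2-TZVP//B3LYP-D3(BJ)/def2-SVP in the gas phase. The blind forecast of 20.0 kcal/mol for the barrier in electronic energy above the reactant at its lowest located minimum at M06-2X/def2-TZVP//B3LYP-D3(BJ)/def2-SVP in the gas phase came out 3.6 kcal/mol too low. For the whole step the computed balance is a reaction energy in electronic energy between the separate, relaxed molecules of the two sides at M06-2X/def2-TZVP//B3LYP-D3(BJ)/def2-SVP in the gas phase that comes to -2.9 kcal/mol.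

There remains the question of where the saddle point lies between the two ends. For the electronic description, charges are IAO charges and bond orders are Wiberg bond orders in the IAO basis, at B3LYP-D3(BJ)/def2-SVP. The optimised saddle point carries a bond order of 0.45 for N2-N1 at the transition state, beside a bond order of 1.19 for C8-N5 and a bond order of 2.10 for N3-N1. N2-N1 has made 36% of its change in bond order. The blind forecast that the transition state would be central does not hold: the transition state is early.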